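Let us start with what is on the board: `C[C@H:1](c1ccoc1)[OH:6].CC/[CH:5]=[N:9]/C>>C[C:1](c1ccoc1)=[O:6].CC[CH2:5][NH:9]C`. On the left, C1 carries a methyl group, a furan ring, the hydroxyl oxygen O6 and the hydrogen H1, and O6 holds the hydrogen H6. The other molecule has C5 doubly bonded to N9, with an ethyl group on C5 and a methyl group on N9.

As drawn, from left to right, this step is an uncatalysed transfer of two hydrogens from an alcohol to an imine.

We read the changes off the drawing: H1-C1 and O6-H6 break, H1-C5 and H6-N9 form, C1-O6 rises to a double bond, and C5-N9 drops to a single bond. How high is the saddle point that connects these two sides? And once we have one number for it, which other numbers can we honestly call the barrier of this same saddle point?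

Before we quote an energy, we write down the setting, unless another is named: electronic energy, ωB97M-V/def2-TZVP//B3LYP-D3(BJ)/def2-SVP, the gas phase, with a barrier measured from the separated molecules. On that footing, the calculation gives a barrier that comes to 27.7 kcal/mol above the separated molecules, in electronic energy at ωB97M-V/def2-TZVP//B3LYP-D3(BJ)/def2-SVP in the gas phase.

Now we walk through the kinds of energy, one term at a time. Next on the board is the zero-point energy, which leaves us with a barrier that comes to 25.6 kcal/mol above the separated molecules, in electronic energy with zero-point energy at ωB97M-V/def2-TZVP//B3LYP-D3(BJ)/def2-SVP in the gas phase. The enthalpy of activation is the heat taken up at constant pressure in going from the separated molecules to the saddle point. For this step we write a barrier that comes to 25.2 kcal/mol above the separated molecules, in enthalpy at ωB97M-V/def2-TZVP//B3LYP-D3(BJ)/def2-SVP in the gas phase. Free energy comes next, and here we have a barrier that comes to 37.9 kcal/mol above the separated molecules, in free energy (harmonic, 1 atm) at ωB97M-V/def2-TZVP//B3LYP-D3(BJ)/def2-SVP in the gas phase. Then we change the treatment of the low modes and write a barrier that comes to 38.9 kcal/mol above the separated molecules, in free energy (low modes after Grimme, 1 atm) at ωB97M-V/def2-TZVP//B3LYP-D3(BJ)/def2-SVP in the gas phase. The standard state is the remaining choice. With harmonic modes we have a barrier that comes to 36.0 kcal/mol above the separated molecules, in free energy (harmonic, 1 M) at ωB97M-V/def2-TZVP//B3LYP-D3(BJ)/def2-SVP in the gas phase. With the Grimme treatment we have a barrier that comes to 37.0 kcal/mol above the separated molecules, in free energy (low modes after Grimme, 1 M) at ωB97M-V/def2-TZVP//B3LYP-D3(BJ)/def2-SVP in the gas phase.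

Now we keep the geometries and change the method. Level after level on the same structures (the saddle point and the minima on both sides, from B3LYP-D3(BJ)/def2-SVP), the barrier in electronic energy above the separated molecules in the gas phase reads 17.6 kcal/mol at B3LYP-D3(BJ)/def2-SVP, 27.3 kcal/mol at M06-2X/6-311+G(d,p), 16.2 kcal/mol at PBE0-D3(BJ)/def2-SVP and 27.7 kcal/mol at ωB97M-V/def2-TZVP. Against the geometry's own level, in electronic energy in the gas phase, the change from B3LYP-D3(BJ)/def2-SVP to M06-2X/6-311+G(d,p)//B3LYP-D3(BJ)/def2-SVP raises the barrier, counted from the separated molecules, by 9.7 kcal/mol. Likewise, in electronic energy in the gas phase, the change from B3LYP-D3(BJ)/def2-SVP to PBE0-D3(BJ)/def2-SVP//B3LYP-D3(BJ)/def2-SVP lowers the barrier, counted from the separated molecules, by 1.4 kcal/mol.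

What about a surrounding medium? At B3LYP-D3(BJ)/def2-SVP, in electronic energy, a conductor-like polarizable continuum model of acetonitrile in place of the gas phase moves the barrier, counted from the separated molecules, by 0.9 kcal/mol: the two values count as about the same. A second continuum goes on the board: at B3LYP-D3(BJ)/def2-SVP, in electronic energy, a conductor-like polarizable continuum model of toluene in place of the gas phase moves the barrier, counted from the separated molecules, by 0.6 kcal/mol: the two values count as about the same. A third stands beside it: at B3LYP-D3(BJ)/def2-SVP, in electronic energy, the SMD (solvation model based on density) continuum model of toluene in place of the gas phase moves the barrier, counted from the separated molecules, by 0.8 kcal/mol: the two values count as about the same.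

Where does the step lead? We note a reaction energy of -5.5 kcal/mol between the minima at the two ends of the path, in electronic energy at B3LYP-D3(BJ)/def2-SVP in the gas phase. We also note a reaction energy of -5.1 kcal/mol between the minima at the two ends of the path, in electronic energy at ωB97M-V/def2-TZVP//B3LYP-D3(BJ)/def2-SVP in the gas phase.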